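`c1cc(CNc2n3ncc(c3n[c:8](c2)[C@H:6]2[CH2:7][CH2:5][CH2:3][CH2:1][C@H:4]2[CH2:2]CO)CC)c[n+]([O-])c1`

A fused heteroaryl group hangs on C6 through C8. A hydroxyethyl chain hangs on C4 through C2. C6-C4 is a ring bond, and these neighbours carry everything that matters here. I draw the molecule now. `c1cc(CNc2n3ncc(c3n[c:8](c2)[C@H:6]2[CH2:7][CH2:5][CH2:3][CH2:1][C@H:4]2[CH2:2]CO)CC)c[n+]([O-])c1` I read the moving part off it: C6-C7-C5-C3-C1-C4. What happens here is a cyclohexane ring passing out of its chair. I set the pyridine oxide arm aside; it sits far from this ring. The source of the coordinates and energies is OrbMol v2 (a neural network potential). I check the stance of the groups. In the chair, C8 on C6 is axial and C2 on C4 is equatorial. Whether this chair is the lower of the two was not computed.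

The forecaster started from the bare cyclohexane ring and adjusted for its substituents. The forecaster judged this chair strained, with the large heteroaryl group on C6 pressing against the axial hydrogens and sitting gauche to the chain on C4. Leaving the chair was thought to relieve part of that strain, as a twist-boat offered both groups roomier positions and let the aryl group turn away, so the end form was placed clearly less far above the start than in the parent ring. The barrier was expected to drop too, though less, as the crest still demanded near-eclipsing around the ring bonds. Eclipsing about C6-C4 looked costly, so the forecaster had the ring flatten around C5, C3 and C1 instead. A hydrogen bond from the hydroxyl chain to the ring nitrogen next to C8 was allowed for, adding a little to both energies. The pyridine oxide arm was counted as a spectator.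

Now the calculation. The potential aims to copy ωB97M-V in def2-TZVPD. I look at the shapes. A chair stands at the start and a boat-like form at the end. At the top of the barrier the ring's puckering amplitude comes to 0.58 Å; it is 0.55 Å in the chair and 0.75 Å in the boat-like form. Then the energies. Values are gas-phase electronic energy, counted from the first minimum. The path crosses an 8.3 kcal/mol barrier. The path started from one starting conformer. The forecast of 9.5 kcal/mol for the barrier proved 1.2 kcal/mol too high. The second minimum sits 4.3 kcal/mol above the first. For end minus start the guess was 4.0 kcal/mol, 0.3 kcal/mol too low. I also note 4.0 kcal/mol for the reverse step. This is the first leg of a ring inversion; the way on to the other chair was not computed.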